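Let us draw the starting ether on the board: `COc1cccc(/[CH:4]=[CH:7]\[CH2:8][O:9][CH:1]=[CH2:5])c1`. We read along the chain. C4 carries the aryl ring, which has its methoxy group meta to the point of attachment, and C4 is double-bonded to C7. The ring and C8 stand cis on that double bond. C7 is joined to the methylene carbon C8, C8 to O9, and O9 to the vinyl group, where C1 is the carbon on oxygen and C5 is the methylene end. So we have an allyl fragment and a vinyl fragment, held together through one oxygen.

Now we write the reaction as drawn: `COc1cccc(/[CH:4]=[CH:7]\[CH2:8][O:9][CH:1]=[CH2:5])c1>>COc1cccc([C@H:4]([CH2:5][CH:1]=[O:9])[CH:7]=[CH2:8])c1`. What changes? C5-C4 forms and O9-C8 breaks. C1-O9 rises to a double bond, and C8-C7 rises to a double bond. C5-C1 drops to a single bond, and C7-C4 drops to a single bond. The product, `[CH2:8]=[CH:7][C@@H:4]([CH2:5][CH:1]=[O:9])c1cccc(OC)c1`, is an aldehyde in which C4 now bears the aryl ring, a new vinyl group made of C7 and C8, and C5, which is bonded to the carbonyl carbon C1.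

Where, then, is the fork? Both paths make and break the same bonds and end in this same product. They go by their shape. The reacting atoms C1, C5, C4, C7, C8 and O9 form a ring of six atoms at the transition state, and on one path these six lie roughly as in the chair form of cyclohexane, on the other roughly as in the boat form. We call them the chair path and the boat path.

The forecaster expected that the chair would be the natural shape for an open chain like this one. It reasoned that the chair would keep the two fragments staggered, and it thought that the boat would suffer eclipsing along the forming and breaking bonds. The cis aryl group on C4 was expected to push toward the vinyl ether fragment in the chair. The forecaster argued that this push should narrow the gap between the two paths and should leave its sign alone. The forecaster expected that the chair path would stay the lower one by a reduced margin.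

Here the level is ωB97M-V/def2-TZVP//B3LYP-D3(BJ)/def2-SVP in the gas phase, energies are told in electronic energy and a barrier is measured from the reactant at its lowest located minimum, save where something else is named. The blind forecast that the chair path would have the lower barrier holds: the barrier in electronic energy above the reactant at its lowest located minimum at ωB97M-V/def2-TZVP//B3LYP-D3(BJ)/def2-SVP in the gas phase on the chair path, 37.2 kcal/mol, is lower than that on the boat path, 41.8 kcal/mol. As to the size of the gap, the blind forecast of 2.5 kcal/mol for the gap by which the chair path would lie below the other, both barriers taken in electronic energy above the reactant at its lowest located minimum at ωB97M-V/def2-TZVP//B3LYP-D3(BJ)/def2-SVP in the gas phase, came out 2.1 kcal/mol too small. Setting the two saddle points side by side, the barrier in electronic energy above the reactant at its lowest located minimum at ωB97M-V/def2-TZVP//B3LYP-D3(BJ)/def2-SVP in the gas phase of the boat path lies 4.6 kcal/mol above that of the chair path, and the chair path is favoured over the boat path, of the paths computed.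

What sets the two transition states apart? We begin past the saddle points, with the product they share: the reaction energy in electronic energy between the reactant and the product, each at its lowest located minimum at ωB97M-V/def2-TZVP//B3LYP-D3(BJ)/def2-SVP in the gas phase on the chair path, -13.9 kcal/mol, and that on the boat path, -13.9 kcal/mol, are about the same. Now the saddle points themselves, one bond at a time. We take the carbon-carbon distance: C5-C4 at the chair transition state, 2.42 Å, is shorter than that bond at the boat transition state, 2.50 Å. Then the carbon-oxygen distance: O9-C8 at the chair transition state, 1.98 Å, is shorter than that bond at the boat transition state, 2.04 Å.

How far has each path carried its two bonds? A word on the scale for that: bond orders are Wiberg bond orders in the IAO basis and charges are IAO charges, at B3LYP-D3(BJ)/def2-SVP. At the chair transition state, O9-C8 is further along than C5-C4. On the other path, at the boat transition state, C5-C4 is less advanced than O9-C8. Seen along the whole reaction coordinate, the transition state is central in both paths.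

Next we look at the charges, where the two paths are about the same in the charge on O9, the charge on C8 and the charge on C4, all at the transition state. C5 is the atom to look at, with -0.32 e on C5 at the chair transition state against -0.34 e on C5 at the boat transition state. On the board we also write that the barrier in electronic energy above the reactant at its lowest located minimum at B3LYP-D3(BJ)/def2-SVP in the gas phase on the chair path, 32.0 kcal/mol, is lower than that on the boat path, 35.3 kcal/mol.

Does the distance of the forming bond at the transition state go along with the barrier here?

In this pair the lower barrier in electronic energy above the reactant at its lowest located minimum at ωB97M-V/def2-TZVP//B3LYP-D3(BJ)/def2-SVP in the gas phase goes with the shorter C5-C4 distance at the transition state.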